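The question for the step `CC(C)/[CH:4]=[S+:2]/[O-:9].CC(=O)OC[C:3]#[C:1]C>>CC(=O)OC[C:3]1=[C:1](C)[O:9][S:2][C@@H:4]1C(C)C` is what barrier each of two kinds of calculation gives, where this step stands in its class, and what allowance a next step of the class needs.

In `CC(C)/[CH:4]=[S+:2]/[O-:9]`, C4 carries an isopropyl group and one hydrogen and is double-bonded to S2. S2 also bears O9, with a formal positive charge on S2 and a formal negative charge on O9. In `C[C:1]#[C:3]COC(C)=O`, C3 and C1 are joined by a triple bond. C1 carries a methyl group. C3 carries an acetoxymethyl group, a methylene whose oxygen belongs to the acetate ester.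

As drawn, from left to right, this step is a 1,3-dipolar cycloaddition of a sulfine (a thiocarbonyl oxide) to an alkyne.

Two bonds form, and each joins one molecule to the other. C4-C3 is a new carbon-carbon bond: it links the carbon with the isopropyl group to the alkyne carbon with the acetoxymethyl group. O9-C1 is a new carbon-oxygen bond: it links the oxygen of the sulfine to the alkyne carbon with the methyl group. C4-S2 drops to a single bond. C3-C1, a triple bond as drawn, drops to a double bond. The isopropyl, methyl and acetoxymethyl groups keep all their own bonds as drawn.

The product, `CC(=O)OC[C:3]1=[C:1](C)[O:9][S:2][C@@H:4]1C(C)C`, has a new five-membered ring of C3, C1, O9, S2 and C4, with the ring double bond between C3 and C1. Its sulfur and oxygen are neutral as drawn, and C4, which keeps its hydrogen, is now a stereocentre.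

On geometries from B3LYP-D3(BJ)/def2-SVP throughout: electronic energies in the gas phase, with barriers from the separated molecules.

From B3LYP-D3(BJ)/def2-SVP to ωB97M-V/def2-TZVP this step's barrier goes from 9.6 kcal/mol to 20.7 kcal/mol: by +11.1 kcal/mol.

For that change the class's median is +10.6 kcal/mol over 511 steps computed alike; eight of ten lie between +9.5 kcal/mol and +11.7 kcal/mol; this step lies inside that span.

For a next step of this class computed alike: add the class's median to the barrier at B3LYP-D3(BJ)/def2-SVP and allow for 1.1 kcal/mol: so near the sum came to the barrier at ωB97M-V/def2-TZVP in eight of ten or more of these steps.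

For this step too the sum came within the allowance: 20.2 kcal/mol, 0.5 kcal/mol from its barrier at ωB97M-V/def2-TZVP.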